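Student: How do I work out what this fragmentation costs when all I have is the drawing?

Tutor: Let me put it as a proper problem. The reaction is `C/[C:7](=[N:6]/[CH2:8]C)[CH2:5]O>>O[CH3:5].C[C-:7]=[N+:6]=[CH:8]C`. What are the barrier above the reactant and the reaction energy? The answer is wanted in the following convention. The saddle point and the energies are the RGD1 data set's: electronic energies at B3LYP-D3/TZVP in the gas phase, each side as the set optimised it, each molecule on its own. The set assigned the saddle point to this reaction with a trained classifier and reports no path followed from it at a DFT level. Bond orders (Wiberg, IAO basis) and IAO charges are ours, at B3LYP-D3(BJ)/def2-SVP on the set's geometries.

Begin with the drawn structures. In the reactant, C7 carries a methyl group, the hydroxymethyl carbon C5 and a double bond to N6; N6 is bonded to C8, which carries a methyl group and H8. On the product side, C5 and its hydroxyl group appear as methanol with H8 attached, and the remaining molecule is drawn with a formal negative charge on C7 and a formal positive charge on N6. So C5-C7 breaks, C8-H8 breaks and C5-H8 forms. The reacting atoms H8, C8, N6, C7 and C5 make a ring of five at the saddle point.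

How do the distances within that ring stand? The optimised saddle point has C5-H8 at 1.43 Å and C5-C7 at 2.58 Å and C8-H8 at 1.33 Å at the transition state. Which of the two breaking bonds has changed by the greater share? In terms of bond order, the bond order of C5-C7 at the transition state, 0.31, is smaller than that of C8-H8, 0.50, and at the transition state, C5-C7 is further along than C8-H8. Where does the whole set of changing bonds stand? Here on average the three forming and breaking bonds stand at 54% of their change in bond order at the transition state, and this is a central transition state.

How high is the climb? The calculation gives a barrier above the reactant that comes to 83.1 kcal/mol. What do the two products cost against the reactant? The result is a 45.0 kcal/mol reaction energy. For the back reaction there is a reverse barrier above the separate products that comes to 38.2 kcal/mol.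

Answer: a barrier of 83.1 kcal/mol above the reactant at B3LYP-D3/TZVP; a reaction energy of 45.0 kcal/mol at B3LYP-D3/TZVP.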